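What sits on and next to the reacting atoms can be read straight off the drawn step: `CCC[C:1]#[N+:6][S-:4].c1cc([CH:7]=[CH2:3])co1>>CCC[C:1]1=[N:6][S:4][C@@H:7](c2ccoc2)[CH2:3]1`. As drawn, from left to right, this step is a 1,3-dipolar cycloaddition of a nitrile sulfide to an alkene. The nitrile sulfide carries a propyl chain on C1, and that chain is the one substituent on its three-atom unit of C1, N6 and S4. C1 bears no hydrogen. N6 carries the formal positive charge and has no substituent of its own: it is joined to C1 by a triple bond and to S4 by a single bond. S4 carries the formal negative charge and is the end of the unit, bonded to nothing beyond N6. The alkene is a vinyl group on a furan ring. C7 is the inner vinyl carbon: it bears one hydrogen and the furan ring, which is attached through a ring carbon with no bond to the ring oxygen. C3 is the outer vinyl carbon, a methylene end with two hydrogens. The propyl-bearing C1 pairs with the methylene end C3, and S4 pairs with the furan-bearing C7. Two bonds form, C1-C3 and S4-C7, and none breaks as drawn. C3-C7 drops to a single bond, and C1-N6 is drawn as a double bond on the right. New in the product is a five-membered ring of C1, N6, S4, C7 and C3. C1 now bears the propyl chain and C3, and C7 bears its hydrogen, the furan ring and S4, a stereocentre drawn with one configuration. Both barriers are electronic energies in the gas phase, counted from the separated molecules, on geometries from B3LYP-D3(BJ)/def2-SVP. Between B3LYP/def2-SVP and B3LYP-D3(BJ)/def2-SVP this step's barrier moves by -8.1 kcal/mol: from 11.8 kcal/mol to 3.7 kcal/mol. Of its class 453 steps are computed alike: for them that move has a median of -9.6 kcal/mol, and eight of ten lie between -11.5 kcal/mol and -7.5 kcal/mol: this step lies inside that span. A next step of this class computed alike: its barrier at B3LYP/def2-SVP plus the class's median, give or take 2.1 kcal/mol, is what to expect at B3LYP-D3(BJ)/def2-SVP: it held in eight of ten or more of these steps. On this step itself 11.8 kcal/mol with the median added gives 2.2 kcal/mol, 1.5 kcal/mol from the 3.7 kcal/mol at B3LYP-D3(BJ)/def2-SVP: within that allowance.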